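`CO[B:5](OC)[CH2:8][CH:3]=[CH2:2].C[CH:4]=[O:7]`

Study notes on one step, straight from the drawing. On the left, B5 carries two methoxy groups and an allyl chain bonded through C8, with C3 next along and C2 as the terminal methylene; C4 of the aldehyde carries a methyl group and a hydrogen and is double-bonded to O7: `CO[B:5](OC)[CH2:8][CH:3]=[CH2:2].C[CH:4]=[O:7]>>CO[B:5](OC)[O:7][C@H:4](C)[CH2:2][CH:3]=[CH2:8]`. The step drawn here, read from left to right, is an allylboration of an aldehyde. The left side holds two molecules: the dimethyl ester of allylboronic acid, and acetaldehyde. The right side holds one molecule, a borate triester, in which B5 bears the two methoxy groups and O7, and O7 is bonded to C4. As drawn, C4 is a stereocentre with four different partners: O7, C2, the methyl group and its hydrogen. The chain on C4 is C2, then C3, then C8, a terminal methylene. Two bonds are new on the product side. C2-C4 forms between the terminal carbon of the allyl chain and the aldehyde carbon. B5-O7 forms between boron and the aldehyde oxygen. One bond is gone: C8-B5 breaks. C2-C3 drops to a single bond and C3-C8 rises to a double bond. O7-C4 drops to a single bond. Reaction energies are differences between the separate, relaxed molecules of the two sides; one set of geometries, optimised at B3LYP-D3(BJ)/def2-SVP, serves both levels; all energies are electronic energies in the gas phase. From B3LYP-D3(BJ)/def2-SVP to B3LYP-D3(BJ)/def2-TZVP this step's reaction energy goes from -45.9 kcal/mol to -40.3 kcal/mol: the reaction energy shifts by +5.6 kcal/mol. Within the class, over 98 counted steps, the shift has a median of +6.1 kcal/mol, eight of ten from +5.1 kcal/mol to +6.9 kcal/mol; this step is among those counted and lies inside that span. On a further step of the class, the class's rule gives its reaction energy at B3LYP-D3(BJ)/def2-TZVP as the one at B3LYP-D3(BJ)/def2-SVP plus 6.1 kcal/mol, give or take 1.0 kcal/mol, that span's farthest reach from its median; it is the shift's spread that the margin measures: how near either level comes to the true value is another matter. Applied to this step, the rule turns -45.9 kcal/mol into -39.8 kcal/mol (plus 6.1 kcal/mol), where B3LYP-D3(BJ)/def2-TZVP gives -40.3 kcal/mol, a gap of 0.5 kcal/mol, inside the margin.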